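What sits on the reacting atoms? `C[Si](C)(C)/[CH:9]=[CH:4]\[CH:7]=[CH2:8].C[C:3]#[C:6]C#N>>C[Si](C)(C)[C@@H:9]1[CH:4]=[CH:7][CH2:8][C:6](C#N)=[C:3]1C` C9 carries the trimethylsilyl group, C3 a methyl group and C6 the cyano group, while C8 is a bare methylene end. On the double bond between C9 and C4, the silyl group stands cis to C7. C8-C6 and C9-C3 are new bonds, so a six-membered ring closes. C7-C4 rises to a double bond, while C8-C7 and C4-C9 each drop to a single bond and C3-C6 drops from a triple to a double bond. The step drawn here, read from left to right, is a Diels-Alder reaction with an alkyne as the dienophile.

What should the barrier be? The forecaster reasoned that the cyano group on C6 would make the alkyne a reasonably good partner, and that the methyl on C3 should blunt this somewhat. It reasoned that the silyl group would sit on the inside of the reactive diene next to the hydrogen on C8. The forecaster expected the new C9-C3 bond to place that group next to the methyl on C3. The forecaster judged that these contacts would push the barrier above that of a cyano alkyne with a plain diene. And the energy of the whole step? The forecaster reasoned that trading two pi bonds for two carbon-carbon sigma bonds would dominate the reaction energy, and that the weak alkyne pi bond would help. It expected relief of the cis diene geometry to add a little, and it expected the lost cyano conjugation and the silyl-methyl contact to take a little back, though it was mistaken to call that conjugation lost, since the cyano group stays conjugated with the C3-C6 double bond in the product.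

An energy needs a convention before it can be read: unless the sentence names something else, read every energy as electronic energy at ωB97M-V/def2-TZVP on geometries from B3LYP-D3(BJ)/def2-SVP in the gas phase and every barrier as measured from the separated molecules. How high is the saddle point, then? The calculation finds a barrier that comes to 24.0 kcal/mol above the separated molecules, in electronic energy at ωB97M-V/def2-TZVP//B3LYP-D3(BJ)/def2-SVP in the gas phase. The blind forecast of 25.0 kcal/mol for the barrier in electronic energy above the separated molecules at ωB97M-V/def2-TZVP//B3LYP-D3(BJ)/def2-SVP in the gas phase was 1.0 kcal/mol too high, which counts as a hit.

But counted from where? The two partners also form a complex, a minimum of its own. The saddle point then shows a barrier that comes to 24.5 kcal/mol above the complex of the two partners, in electronic energy at ωB97M-V/def2-TZVP//B3LYP-D3(BJ)/def2-SVP in the gas phase. How far apart do the two zeros lie on the method that made the geometries? Counted from the complex of the two partners the barrier in electronic energy at B3LYP-D3(BJ)/def2-SVP in the gas phase is 1.5 kcal/mol higher than counted from the separated molecules. Keep basis-set superposition in mind: with a double-zeta basis, partners that sit close use each other's basis functions, so the complex and the saddle point both come out a few kcal/mol too low relative to the separated molecules.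

What happens to the number when the structures stay and the method of the energy changes? Keeping the structures of the saddle point and of the minima on both sides as B3LYP-D3(BJ)/def2-SVP gave them, the barrier in electronic energy above the separated molecules in the gas phase is 18.3 kcal/mol at B3LYP-D3(BJ)/def2-SVP, 30.3 kcal/mol at B3LYP/6-31G(d), 21.1 kcal/mol at M06-2X/6-31G(d), 22.9 kcal/mol at ωB97X-D/def2-SVP and 24.0 kcal/mol at ωB97M-V/def2-TZVP. Each method can be held against the one that made the geometries. From B3LYP-D3(BJ)/def2-SVP to B3LYP/6-31G(d)//B3LYP-D3(BJ)/def2-SVP the barrier, counted from the separated molecules, rises by 12.0 kcal/mol; both barriers are in electronic energy in the gas phase. Next, from B3LYP-D3(BJ)/def2-SVP to M06-2X/6-31G(d)//B3LYP-D3(BJ)/def2-SVP the barrier, counted from the separated molecules, rises by 2.8 kcal/mol; both barriers are in electronic energy in the gas phase. Lastly, from B3LYP-D3(BJ)/def2-SVP to ωB97X-D/def2-SVP//B3LYP-D3(BJ)/def2-SVP the barrier, counted from the separated molecules, rises by 4.6 kcal/mol; both barriers are in electronic energy in the gas phase.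

Where does the step lead? The path has a -66.3 kcal/mol reaction energy between the minima at the two ends of the path, in electronic energy at ωB97M-V/def2-TZVP//B3LYP-D3(BJ)/def2-SVP in the gas phase. It also shows a -64.0 kcal/mol reaction energy between the minima at the two ends of the path, in electronic energy at B3LYP-D3(BJ)/def2-SVP in the gas phase. The step carries a -66.8 kcal/mol reaction energy between the separate, relaxed molecules of the two sides, in electronic energy at ωB97M-V/def2-TZVP//B3LYP-D3(BJ)/def2-SVP in the gas phase. The blind forecast of -49.0 kcal/mol for the reaction energy in electronic energy between the separate, relaxed molecules of the two sides at ωB97M-V/def2-TZVP//B3LYP-D3(BJ)/def2-SVP in the gas phase was 17.8 kcal/mol too high.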